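Let us put the step on the board and look first at what sits around the reacting atoms: `Cl[C:7]#[N+:8][N-:9]c1ccccc1.c1cc([C:1]#[CH:5])co1>>Cl[c:7]1[n:8][n:9](-c2ccccc2)[cH:5][c:1]1-c1ccoc1`. Chlorine sits on C7, the phenyl ring sits on N9, and N8 between them carries no group at all. On the other molecule, the furan ring sits on C1 and a lone hydrogen on C5. The step drawn here, read from left to right, is a 1,3-dipolar cycloaddition of a nitrile imine to an alkyne. Partner A is `Cl[C:7]#[N+:8][N-:9]c1ccccc1`, which bears C7, N8 and N9, and partner B is `[CH:5]#[C:1]c1ccoc1`, which bears C1 and C5.

Now we draw the new connections. Two bonds form, C7-C1 and N9-C5, and the product has a five-membered ring holding C7, N8, N9, C5 and C1.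

What would one expect from these structures alone? The forecaster reasoned that the linear triple bond would be costly to bend, and that this cost would show up in the barrier. The forecaster argued that N9-C5 would pair the nucleophilic nitrogen with the most electrophilic carbon. It reasoned that C7-C1 would join the carbon bearing chlorine to the carbon bearing the furan ring, and that this bond should lag. N9-C5 should therefore be the more developed bond at the transition state, with the shorter distance of the two, and C7-C1 should show the longer distance.

Let us go to the saddle point and look at the two forming bonds. The optimised structure has 2.39 Å for C7-C1 and 2.42 Å for N9-C5 at the transition state. The forecast of 2.40 Å for C7-C1 was 0.01 Å too long, which counts as a hit. At the nitrogen end of the new ring, the forecast of 2.15 Å for N9-C5 was 0.27 Å too short.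

For the next question we need a yardstick: the bond orders are of Wiberg's kind, in the IAO basis and the charges are IAO charges, at B3LYP-D3(BJ)/def2-SVP. How far has each new bond come? The saddle point carries C7-C1 with a bond order of 0.19 at the transition state and N9-C5 with a bond order of 0.17. C7-C1 has covered 15% of the way to its product bond order, and N9-C5 has covered 13% of the way to its product bond order. On the balance between the two, the blind forecast that N9-C5 would be further along than C7-C1 at the transition state does not hold: at the transition state, C7-C1 and N9-C5 are about equally far along. Where does this structure lie between the two ends of the path? On average the two forming bonds stand at 14% of their change in bond order at the transition state, and the transition state is early. Inside partner A we look along the chain of C7, N8 and N9, and we find C7-N8 with a bond order of 2.00 at the transition state and N8-N9 with a bond order of 1.43. In partner B the bond between the two alkyne carbons appears as C1-C5 with a bond order of 2.60. Along the path the bonds change in one stage.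

Now we turn to energies. Unless something else is named, an energy here is an electronic energy at ωB97M-V/def2-TZVP on geometries from B3LYP-D3(BJ)/def2-SVP in the gas phase and a barrier is counted from the separated molecules. Which pair of frontier orbitals sits closer? The gap from the HOMO of partner A to the LUMO of partner B at B3LYP-D3(BJ)/def2-SVP, 5.6 eV, is larger than the gap from the HOMO of partner B to the LUMO of partner A at B3LYP-D3(BJ)/def2-SVP, 4.0 eV. What does it take to bring each partner into its shape at the saddle point? The electronic distortion energy of partner A at B3LYP-D3(BJ)/def2-SVP in the gas phase, 8.1 kcal/mol, is larger than that of partner B, 4.9 kcal/mol. The two partners, once distorted, meet with an electronic interaction energy of -10.5 kcal/mol between the two distorted partners at the transition state at B3LYP-D3(BJ)/def2-SVP in the gas phase.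

How high is the climb? The calculation arrives at a 6.1 kcal/mol barrier at ωB97M-V/def2-TZVP//B3LYP-D3(BJ)/def2-SVP in the gas phase, in electronic energy, above the separated molecules. The blind forecast of 12.0 kcal/mol for the barrier in electronic energy above the separated molecules at ωB97M-V/def2-TZVP//B3LYP-D3(BJ)/def2-SVP in the gas phase was 5.9 kcal/mol too high. Where does the step end? It ends with a reaction energy of -116.3 kcal/mol at ωB97M-V/def2-TZVP//B3LYP-D3(BJ)/def2-SVP in the gas phase, in electronic energy, between the separate, relaxed molecules of the two sides.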